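I start from what is drawn. The reactant is `C[N:9]([N:8]=[C:5]=O)[C:7](=O)O`. N9 carries three things: a methyl group, the carboxylic acid carbon C7, and its neighbour N8. N8 is doubly bonded to C5, and C5 carries a doubly bonded oxygen of its own. So the chain beyond N9 is a cumulated nitrogen, carbon, oxygen unit.

Now the product, `C[N:9]1[C:5](=O)[N:8]1[C:7](=O)O`. It has a ring of three atoms, N9, C5 and N8. The methyl group still sits on N9. The acid group now sits on N8.

I list what must happen. N9-C5 forms. C7-N8 forms. N9-C7 breaks. N8-C5 drops to a single bond. The reacting atoms N9, C5, N8 and C7 make a ring of four atoms at the transition state. I commit to that bookkeeping and move on.

What would one expect from the structures alone? The forecaster reasoned that the lone pair on N9 would attack C5 as the opening event. It reasoned that this closure should push electron density onto N8 and should leave N9 positive. The forecaster argued that this charge pattern would then pull C7 across from N9 to N8. It expected the ring bond to change before the new bond to C7, and it expected the migration to come as a distinct second phase of the same step. The forecaster thought the climb would be costly, since a small ring with two adjacent nitrogens should be hard to build and the migration should add its own cost. It judged that the product should lie above the reactant, so the saddle point should come late.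

Now I walk the path. Two conventions come before anything else. On energies, the level is B3LYP-D3(BJ)/def2-SVP in the gas phase and the energies are given in electronic energy, unless something else is named; a barrier is counted from the minimum at the reactant end of the path. On bonds, by bond order is meant the Wiberg bond order in the IAO basis.

I look at a point near the reactant end and ask where N9 stands relative to C5, and whether C7 has let go of anything. There, 24% into the stretch of the path in which the bonds change, the electronic energy at B3LYP-D3(BJ)/def2-SVP in the gas phase stands at 31.5 kcal/mol above the minimum at the reactant end of the path; N9-C5 is 1.86 Å long (bond order 0.24), C7-N8 is 2.25 Å long (0.03), N9-C7 is 1.42 Å long (0.96).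

Next I want the top of the path. What do the three bonds look like there, with C7 placed between the two nitrogens? In the calculation, 75% into that stretch the energy stands at 69.7 kcal/mol; N9-C5 is 1.47 Å long (bond order 0.81), C7-N8 is 1.63 Å long (0.60), N9-C7 is 1.65 Å long (0.56).

Where along the path is the saddle point itself? The transition state comes at 74% of the stretch of the path in which the bonds change. On its position, the blind forecast that the transition state would be late holds: judged by how far the bond changes have come, the transition state is late.

Now the sequence. I take the ring bond and ask where its change is centred: N9-C5 reaches half of its change at 50% of the stretch of the path in which the bonds change. For the bond that brings C7 to its new nitrogen, C7-N8 reaches half of its change at 71% of that stretch. The blind forecast that N9-C5 would change before C7-N8 along the path holds: along the path C7-N8 lags behind N9-C5. And the bond that C7 gives up? Along the path N9-C7 lags behind N9-C5.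

Does that ordering split the path into separate phases? As to the shape of the path, the blind forecast that the path would run in two stages does not hold: the path runs in one stage.

Last question: how high is the climb? The path's own answer is a barrier of 69.7 kcal/mol in electronic energy above the minimum at the reactant end of the path at B3LYP-D3(BJ)/def2-SVP in the gas phase. A second energy on the same geometries yields a barrier of 63.3 kcal/mol in electronic energy above the minimum at the reactant end of the path at ωB97M-V/def2-TZVP//B3LYP-D3(BJ)/def2-SVP in the gas phase. For the height, the blind forecast of 40.0 kcal/mol for the barrier in electronic energy above the minimum at the reactant end of the path at B3LYP-D3(BJ)/def2-SVP in the gas phase was 29.7 kcal/mol too low.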